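`CC[C:3]#[N+:2][CH2-:8].C/[CH:5]=[CH:4]\CC#N>>CC[C:3]1=[N:2][CH2:8][C@H:4](CC#N)[C@@H:5]1C`

`CC[C:3]#[N+:2][CH2-:8].C/[CH:5]=[CH:4]\[N+](=O)[O-]>>CC[C:3]1=[N:2][CH2:8][C@H:4]([N+](=O)[O-])[C@@H:5]1C`

The pair shown is made of two reactions of a single class: each time, from left to right as drawn, a 1,3-dipolar cycloaddition of a nitrile ylide to an alkene.

The same nitrile ylide stands on the left-hand side of both reactions, `CC[C:3]#[N+:2][CH2-:8]`: an ethyl group on C3, then N2 with the formal positive charge, then C8, a methylene end with the formal negative charge. Beside it stands an alkene with a methyl group on C5. In the cyanomethyl member that alkene is `C/[CH:5]=[CH:4]\CC#N`, and in the nitro member it is `C/[CH:5]=[CH:4]\[N+](=O)[O-]`. The right-hand side of each reaction is one molecule with a five-membered ring that holds one nitrogen: `CC[C:3]1=[N:2][CH2:8][C@H:4](CC#N)[C@@H:5]1C` for the cyanomethyl member and `CC[C:3]1=[N:2][CH2:8][C@H:4]([N+](=O)[O-])[C@@H:5]1C` for the nitro member. Read round, that ring runs C3, N2, C8, C4, C5. The right-hand side has two bonds that the left-hand side lacks: C3-C5 forms, and C8-C4 forms. Nothing breaks as drawn. C5-C4 drops to a single bond, and the carbon-nitrogen triple bond of the ylide is a double bond on the right-hand side. The one changed group is on C4, an atom whose bonds change, on both sides of each reaction. The cyanomethyl member has a cyanomethyl group there, bonded through its methylene carbon, which puts the cyano group one carbon away from the ring atom. The nitro member has a nitro group there, bonded through its nitrogen.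

Only the kind of energy changes; level and medium stay B3LYP-D3(BJ)/def2-SVP and the gas phase; right-hand side less left-hand side, taken between the separate, relaxed molecules of the two sides: that is either member's reaction energy; neither kind of energy has structures of its own: structures and harmonic frequencies are those of B3LYP-D3(BJ)/def2-SVP; lower means further towards the negative; at 1.0 kcal/mol or less apart, two reaction energies are too close to call; in the zero-point-corrected energy each molecule's electronic energy is raised by the zero-point energy of its harmonic vibrations. For the reaction energy in electronic energy the calculation returns -71.8 kcal/mol for the cyanomethyl member and -73.6 kcal/mol for the nitro member; the difference comes to 1.8 kcal/mol, and the lower value belongs to the nitro member. The cyanomethyl member's reaction energy in the zero-point-corrected energy amounts to -65.7 kcal/mol, the nitro member's to -67.6 kcal/mol; the two differ by 1.9 kcal/mol, with the nitro member the lower. On paper, the nitro member's reaction forwards and the cyanomethyl member's backwards add up to an exchange, whose energy is the nitro member's reaction energy less the cyanomethyl member's. On going from electronic energy to the zero-point-corrected energy the reaction energy of the cyanomethyl member shifts by +6.1 kcal/mol, the one of the nitro member by +6.0 kcal/mol; the difference was -1.8 kcal/mol and becomes -1.9 kcal/mol: a change of 0.1 kcal/mol. In this class, where 328 pairs of 315 reactions are counted, a reaction energy shifts by 6.1 kcal/mol in the median, a difference by 0.2 kcal/mol (sizes only); eight in ten differences change by 0.4 kcal/mol at most; ranking is possible in electronic energy for 225 pairs: in the zero-point-corrected energy the ranking comes out the same in 219, opposite in none, too close to call in 6; this pair is one of the pairs counted for the class. For one more pair from the class, take the difference as it stands in electronic energy and use that value in the zero-point-corrected energy: eight pairs out of ten stay within 0.4 kcal/mol; in 219 of the 225 ranked pairs the lower member stays the same; single reaction energies are shifted at least twice as much, 6.1 kcal/mol against 0.2 kcal/mol in the median; the counts compare one setting with the other and give no verdict on the harmonic treatment. The rule, applied to this pair, misses by 0.1 kcal/mol, within the 0.4 kcal/mol allowed; in electronic energy as in the zero-point-corrected energy, the lower reaction energy belongs to the nitro member.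

How often such an estimate holds was counted on some computed cases of the class; for further cases it may hold less often.

B3LYP-D3(BJ)/def2-SVP puts the electronic reaction energies too high: on the same geometries ωB97M-V/def2-TZVP gives -78.5 kcal/mol for the cyanomethyl member and -80.8 kcal/mol for the nitro member.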